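How high is the barrier of this step, and how much does that number depend on the level of theory?

Start with the bonds, on the step as drawn: `Clc1ccc([CH:3]=[N+:2]=[N-:7])cc1.C[C:9]#[C:8]C(F)F>>C[C:9]1=[C:8](C(F)F)[N:7]=[N:2][C@H:3]1c1ccc(Cl)cc1`. Two bonds have to be made, C3-C9 and N7-C8. Look at the diazo compound `[N-:7]=[N+:2]=[CH:3]c1ccc(Cl)cc1`: the chain C3, N2, N7 has carbon at one end and nitrogen at the other, and each end takes one carbon of the alkyne `C[C:9]#[C:8]C(F)F`. C3 goes to C9, the alkyne carbon with the methyl group. N7 goes to C8, the alkyne carbon with the difluoromethyl group. C3-N2 drops to a single bond. C9-C8 is drawn triple in the alkyne and double in the product `C[C:9]1=[C:8](C(F)F)[N:7]=[N:2][C@H:3]1c1ccc(Cl)cc1`. That product holds a ring of five atoms: C3, N2, N7, C8 and C9. C3 keeps its hydrogen and its chlorophenyl ring.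

The step drawn here, read from left to right, is a 1,3-dipolar cycloaddition of a diazo compound to an alkyne.

Now to the energies. The saddle point and the minima on both sides were optimised at B3LYP-D3(BJ)/def2-SVP, and every other level here is a single point on those structures. In the calculation, the reacting atoms at the saddle point form a ring of five atoms. How high does that saddle point stand at the geometry's own level? What do the other levels give for the barrier and the reaction energy on the same structures? And how far does each stand from the geometry's own level?

The level is B3LYP-D3(BJ)/def2-SVP in the gas phase, the energies are given in electronic energy and a barrier is counted from the complex of the two partners, unless something else is named. The geometry's own level yields a barrier that comes to 20.4 kcal/mol above the complex of the two partners, in electronic energy at B3LYP-D3(BJ)/def2-SVP in the gas phase. For the whole path, the calculation has a reaction energy of -42.1 kcal/mol between the minima at the two ends of the path, in electronic energy at B3LYP-D3(BJ)/def2-SVP in the gas phase.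

Take the first single point on these structures, which returns a barrier that comes to 20.2 kcal/mol above the complex of the two partners, in electronic energy at B3LYP/6-31G(d)//B3LYP-D3(BJ)/def2-SVP in the gas phase. Across the same path, it comes with a reaction energy of -44.4 kcal/mol between the minima at the two ends of the path, in electronic energy at B3LYP/6-31G(d)//B3LYP-D3(BJ)/def2-SVP in the gas phase. How far does that barrier stand from the reference? With B3LYP-D3(BJ)/def2-SVP as the reference, B3LYP/6-31G(d)//B3LYP-D3(BJ)/def2-SVP moves the barrier, counted from the complex of the two partners, by no more than 0.2 kcal/mol, in electronic energy in the gas phase: the two values count as about the same.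

The second single point brings a different functional and a different basis set. Its barrier is a barrier that comes to 23.0 kcal/mol above the complex of the two partners, in electronic energy at ωB97X-D/def2-TZVP//B3LYP-D3(BJ)/def2-SVP in the gas phase. Between the two ends, the path shows a reaction energy of -46.5 kcal/mol between the minima at the two ends of the path, in electronic energy at ωB97X-D/def2-TZVP//B3LYP-D3(BJ)/def2-SVP in the gas phase. And the distance from the reference this time? With B3LYP-D3(BJ)/def2-SVP as the reference, ωB97X-D/def2-TZVP//B3LYP-D3(BJ)/def2-SVP gives a barrier, counted from the complex of the two partners, that is 2.6 kcal/mol higher, in electronic energy in the gas phase.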